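At the reactant end of the path the molecule is an open chain, `CC(=O)[N-][N+]#CCOC(C)=O`. The whole step, with labels on the reacting atoms, is drawn as `CC(=O)OC[C:5]#[N+:3][N-:7][C:1](C)=[O:6]>>CC(=O)OC[c:5]1[o:6][c:1](C)[n:7][n:3]1`.

Start at C1. It carries a methyl group, a double bond to O6 and a single bond to N7. N7 bears a negative formal charge and is joined to N3, which bears a positive formal charge. N3 is joined by a triple bond to C5, and C5 carries a methylene group whose oxygen belongs to an acetate ester. The atoms O6, C1, N7, N3 and C5 make a row, so a bond from O6 to C5 closes a ring.

As drawn, C5-O6 is the one bond that forms. The product `CC(=O)OC[c:5]1[n:3][n:7][c:1](C)[o:6]1` holds a ring of five members, two of them nitrogen and one oxygen. In it the methyl group stands on C1 and the methylene group with its ester on C5, and the ring joins these two carbons through O6 on one side and through N7 and N3 on the other. C1-O6 is drawn as a double bond in the open chain and as a ring bond in the product, C5-N3 as a triple bond and then a ring bond, N7-C1 as a single bond and then a ring bond.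

As drawn, from left to right, this step is a ring closure of an N-acyl nitrile imine to a 1,3,4-oxadiazole.

Now to the path itself. Unless something else is named, an energy here is an electronic energy at B3LYP-D3(BJ)/def2-SVP in the gas phase, and a barrier is counted from the minimum at the reactant end of the path. Charges are IAO charges and bond orders are Wiberg bond orders in the IAO basis.

Where does the transition state lie? The transition state comes at 24% of the stretch of the path in which the bonds change. The atoms to look at there are C5 and O6: at 24% of the stretch of the path in which the bonds change the electronic energy at B3LYP-D3(BJ)/def2-SVP in the gas phase is 6.2 kcal/mol above the minimum at the reactant end of the path, with C5-O6 at 2.33 Å (bond order 0.20).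

How high is the barrier of this step? The calculation puts it at a barrier in electronic energy above the minimum at the reactant end of the path at B3LYP-D3(BJ)/def2-SVP in the gas phase that comes to 6.2 kcal/mol. Beside it stands a barrier in electronic energy above the minimum at the reactant end of the path at ωB97M-V/def2-TZVP//B3LYP-D3(BJ)/def2-SVP in the gas phase that comes to 4.1 kcal/mol.

How far has the bond change come at the transition state? Judged by how far the bond change has come at the transition state, 15% (under 40% early, over 60% late), the transition state is early; the per cent of the stretch says where it lies on the way, which is another measure. The path runs in one stage.

At which point of the stretch is the new bond between C5 and O6 half changed? C5-O6 is half changed at 61% of the stretch of the path in which the bonds change.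

Look again at C5 and O6: at 95% of the stretch of the path in which the bonds change the electronic energy at B3LYP-D3(BJ)/def2-SVP in the gas phase is 22.6 kcal/mol below the minimum at the reactant end of the path, with C5-O6 at 1.49 Å (bond order 0.98). At 95% of that stretch the path is not yet at its end: the energy there lies 11.1 kcal/mol above the minimum at the product end of the path. The step comes out with a reaction energy of -33.7 kcal/mol in electronic energy between the minima at the two ends of the path at B3LYP-D3(BJ)/def2-SVP in the gas phase. This step's reaction energy is better taken from ωB97M-V/def2-TZVP, which on the same geometries gives -42.8 kcal/mol.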